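In `F/[CH:3]=[CH:7]/[CH:5]=[CH2:8].O=C1N(C2CC2)C(=O)[CH:4]=[CH:9]1>>O=C1N(C2CC2)C(=O)[C@@H:4]2[C@@H:3](F)[CH:7]=[CH:5][CH2:8][C@H:9]12`, a fluorine sits on C3, at one end of the chain of C3, C7, C5 and C8, and C8 is a bare methylene end. C4 and C9 each carry one hydrogen and one carbonyl group of a five-membered ring, and the nitrogen of that ring bears a cyclopropyl group.

Which bonds change? C8-C9 and C3-C4 form, and a new six-membered ring closes. C7-C3, C8-C5 and C9-C4 drop to single bonds, while C5-C7 rises to a double bond. The step drawn here, read from left to right, is a Diels-Alder reaction. The transition state is exo, and its reacting atoms form a ring of six.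

What would one expect from these structures? The forecaster reasoned that the two carbonyl groups would lower the empty orbital of the C9-C4 double bond and would ease the climb. The forecaster thought that the fluorine on C3 would leave the diene less rich in electrons than its parent without fluorine. That should push the barrier above the parent's. The forecaster reasoned that two new sigma bonds would replace two pi bonds. It expected the fused product to give back some of that gain.

How high is the barrier? What follows is electronic energy at ωB97M-V/def2-TZVP on geometries from B3LYP-D3(BJ)/def2-SVP in the gas phase wherever nothing else is named, with each barrier counted from the separated molecules. The calculation places the saddle point at a barrier of 15.6 kcal/mol in electronic energy above the separated molecules at ωB97M-V/def2-TZVP//B3LYP-D3(BJ)/def2-SVP in the gas phase. The blind forecast of 18.0 kcal/mol for the barrier in electronic energy above the separated molecules at ωB97M-V/def2-TZVP//B3LYP-D3(BJ)/def2-SVP in the gas phase was 2.4 kcal/mol too high.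

What does each further term do to that figure? Zero-point energy is the vibrational energy that a molecule keeps even in its lowest state. Counting it, the climb comes to a barrier of 17.2 kcal/mol in electronic energy with zero-point energy above the separated molecules at ωB97M-V/def2-TZVP//B3LYP-D3(BJ)/def2-SVP in the gas phase. Enthalpy gives a barrier of 16.4 kcal/mol in enthalpy above the separated molecules at ωB97M-V/def2-TZVP//B3LYP-D3(BJ)/def2-SVP in the gas phase. Free energy opens with a barrier of 30.4 kcal/mol in free energy (harmonic, 1 atm) above the separated molecules at ωB97M-V/def2-TZVP//B3LYP-D3(BJ)/def2-SVP in the gas phase. Treating the low modes differently yields a barrier of 31.1 kcal/mol in free energy (low modes after Grimme, 1 atm) above the separated molecules at ωB97M-V/def2-TZVP//B3LYP-D3(BJ)/def2-SVP in the gas phase. A change of standard state brings a barrier of 28.5 kcal/mol in free energy (harmonic, 1 M) above the separated molecules at ωB97M-V/def2-TZVP//B3LYP-D3(BJ)/def2-SVP in the gas phase. With both choices in place, the figure is a barrier of 29.2 kcal/mol in free energy (low modes after Grimme, 1 M) above the separated molecules at ωB97M-V/def2-TZVP//B3LYP-D3(BJ)/def2-SVP in the gas phase.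

From where is the count taken? Every barrier so far starts from the separated molecules. The two partners also form a complex, the minimum at the reactant end of the path. From that minimum the calculation counts a barrier of 19.0 kcal/mol in electronic energy above the complex of the two partners at ωB97M-V/def2-TZVP//B3LYP-D3(BJ)/def2-SVP in the gas phase. The same zero gives a barrier of 22.4 kcal/mol in free energy (low modes after Grimme, 1 M) above the complex of the two partners at ωB97M-V/def2-TZVP//B3LYP-D3(BJ)/def2-SVP in the gas phase.

Where does the step lead? The path ends with a reaction energy of -45.9 kcal/mol in electronic energy between the minima at the two ends of the path at ωB97M-V/def2-TZVP//B3LYP-D3(BJ)/def2-SVP in the gas phase. The geometry calculation has a reaction energy of -42.6 kcal/mol in electronic energy between the minima at the two ends of the path at B3LYP-D3(BJ)/def2-SVP in the gas phase. The two sides show a reaction energy of -49.4 kcal/mol in electronic energy between the separate, relaxed molecules of the two sides at ωB97M-V/def2-TZVP//B3LYP-D3(BJ)/def2-SVP in the gas phase. The blind forecast of -33.0 kcal/mol for the reaction energy in electronic energy between the separate, relaxed molecules of the two sides at ωB97M-V/def2-TZVP//B3LYP-D3(BJ)/def2-SVP in the gas phase was 16.4 kcal/mol too high.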